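Question: for the addition of `CC(=O)[C:5]#[N+:6][O-:9]` to `[CH2:1]=[CH:8]C1CCC1`, how does the barrier differ from one level of theory to another when the structures are kept as they were optimised?

Two bonds have to be made: C5-C8 forms and O9-C1 forms. None is broken outright. In the drawn structures the triple bond C5-N6 becomes a double bond, and the double bond C8-C1 drops to a single bond. The labelled reaction is `CC(=O)[C:5]#[N+:6][O-:9].C1CC([CH:8]=[CH2:1])C1>>CC(=O)[C:5]1=[N:6][O:9][CH2:1][C@@H:8]1C1CCC1`. C5 carries the acetyl group and O9 carries the formal negative charge, with the formal positive charge on N6 between them. In the alkene, C8 bears the cyclobutyl ring and C1 is the methylene end. The product `CC(=O)[C:5]1=[N:6][O:9][CH2:1][C@@H:8]1C1CCC1` therefore holds a new ring made of C5, N6, O9, C1 and C8, with the acetyl group on C5 next to the cyclobutyl group on C8. At the saddle point the reacting atoms form a ring of five atoms.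

The saddle point and the minima on both sides were optimised at B3LYP-D3(BJ)/def2-SVP in the gas phase; every other level enters as a single point on those structures. What does going from the geometry's own level to each of the other levels do to the barrier? How high is the barrier at each of them?

The convention comes in here: barriers are counted from the separated molecules; unless something else is named they are given in electronic energy, in the gas phase, at B3LYP-D3(BJ)/def2-SVP.

The shifts are taken one level after another, beginning with the level that keeps the name of the geometry's own method and changes the basis set: set against B3LYP-D3(BJ)/def2-SVP, B3LYP-D3(BJ)/6-31G(d)//B3LYP-D3(BJ)/def2-SVP lowers the barrier, counted from the separated molecules, by 1.5 kcal/mol, both in electronic energy in the gas phase. Next comes the level that keeps the basis set of the geometry: set against B3LYP-D3(BJ)/def2-SVP, PBE0-D3(BJ)/def2-SVP//B3LYP-D3(BJ)/def2-SVP moves the barrier, counted from the separated molecules, by 0.6 kcal/mol, which counts as about the same, both in electronic energy in the gas phase. Then follow two levels that share one method name. For the one of them, set against B3LYP-D3(BJ)/def2-SVP, M06-2X/6-31G(d)//B3LYP-D3(BJ)/def2-SVP raises the barrier, counted from the separated molecules, by 3.4 kcal/mol, both in electronic energy in the gas phase. For the other, set against B3LYP-D3(BJ)/def2-SVP, M06-2X/6-311+G(d,p)//B3LYP-D3(BJ)/def2-SVP raises the barrier, counted from the separated molecules, by 4.8 kcal/mol, both in electronic energy in the gas phase. For the remaining level, set against B3LYP-D3(BJ)/def2-SVP, ωB97X-D/def2-TZVP//B3LYP-D3(BJ)/def2-SVP raises the barrier, counted from the separated molecules, by 6.4 kcal/mol, both in electronic energy in the gas phase.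

Now the barriers themselves: keeping the structures of the saddle point and of the minima on both sides as B3LYP-D3(BJ)/def2-SVP gave them, the barrier in electronic energy above the separated molecules in the gas phase is 5.7 kcal/mol at B3LYP-D3(BJ)/def2-SVP, 4.1 kcal/mol at B3LYP-D3(BJ)/6-31G(d), 10.4 kcal/mol at M06-2X/6-311+G(d,p), 9.1 kcal/mol at M06-2X/6-31G(d), 6.3 kcal/mol at PBE0-D3(BJ)/def2-SVP and 12.1 kcal/mol at ωB97X-D/def2-TZVP.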